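We put the structure on the board: `CCN1CCN(c2cc(Nc3cc(C)[nH]n3)nc(N[C@H]3C[CH2:2][N:7]([C:4](=[O:1])[c:6]4c(F)cc(Cl)c[c:5]4F)[CH2:3]3)n2)CC1`. We start at the ethyl group on the far end and step through the piperazine ring to its other nitrogen, which sits on a pyrimidine ring. That ring carries an amino link out to a pyrazole with a methyl group, and a further amino link to a pyrrolidine ring. This link enters at a ring carbon bonded to C3. We walk round the pyrrolidine ring and reach N7, which holds C2, C3 and the acyl carbon C4. C4 bears O1 and C6, and C6 belongs to a benzene ring with fluorine on both flanking carbons, C5 among them, and chlorine opposite. No bond forms or breaks: this is a rotation around the bond from carbon to nitrogen of a tertiary amide. The axis is C4-N7, with the carbonyl and its aryl ring on the one end and the pyrrolidine ring on the other. The origin of energies and coordinates is OrbMol v2, which is a neural network potential. The drawing leaves us several questions. Which ring carbon faces O1 at each end of the motion? How far does the axis stretch at the top, and does N7 keep its shape there? What does the aryl ring do meanwhile? How high is the climb?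

We take the geometry first. C2 and C3 trade places: C2 is on the side of O1 before the turn, C3 after the turn. The dihedral angle O1-C4-N7-C2 goes from about -20° before the turn to 61° at the saddle and to about -175° after the turn. The dihedral angle O1-C4-N7-C3 is about -170° before the turn, -55° in the transition state and about 5° after the turn. At the transition state C2 and C3 straddle the carbonyl plane and lean toward O1. C4-N7 moves from 1.36 Å before the turn to 1.43 Å at the transition state and to 1.34 Å after the turn. The total of the bond angles around N7 reads about 325° in the transition state, against 355° before the turn and 360° after the turn. C4-O1 is 1.20 Å at the saddle, against 1.22 Å before the turn and 1.22 Å after the turn. At the transition state C4-C6 stands at 1.50 Å; it is 1.51 Å before the turn and 1.51 Å after the turn. The departure from flat about C4-C6 is about 60° before the turn, about 45° in the transition state and about 75° after the turn. Only one of the two ways over the top was computed.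

We now turn to the energies. The measure is gas-phase electronic energy, from the starting minimum, except where stated. The climb costs a 24.9 kcal/mol barrier in electronic energy. The path was followed from a single initial conformer. Counted from the start, the final form is 6.0 kcal/mol higher in electronic energy. We also write down 18.9 kcal/mol in electronic energy for the reverse step. Beside these we add 23.8 kcal/mol as the free energy of activation at 298 K (Grimme's treatment of low modes). The free energy of the step at 298 K comes to 4.0 kcal/mol. We note the origin of these numbers at the foot of the board. The potential aims to copy ωB97M-V in def2-TZVPD.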